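What the forecaster could see was the drawing: the structures, the bonds marked to break, and the questions of how high the barrier is and how the transition state looks. It saw no number from the calculation.

The step as drawn is `CC(C)[C:11]1=[CH:3][C@H:1]2[N:6]=[N:9][C@:10]1(C)[N:4]=[N:7]2>>CC(C)[c:11]1[c:10](C)[n:9][n:6][cH:1][cH:3]1.[N:7]#[N:4]`. The step drawn here, read from left to right, is a retro-Diels-Alder loss of dinitrogen from the bicyclic adduct of an azine and an alkyne.

Read it like any scheme on a whiteboard. The reactant is a bicycle with two bridgehead carbons, C1 and C10. Three bridges run between them: C3 and C11 joined by a double bond, N6 and N9 joined by a double bond, and N4 and N7 joined by a double bond. C1 carries a hydrogen, C10 carries a methyl group, and its neighbour C11 carries an isopropyl group. Two bonds break, C10-N4 and N7-C1, and the N4-N7 bridge leaves as dinitrogen. What stays behind is a six-membered ring with the methyl and isopropyl groups on neighbouring carbons.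

The forecaster argued that swapping two azo bridges for that ring plus dinitrogen would release a great deal of energy. The forecaster concluded that the transition state should come early. The forecaster reasoned that little would have to happen to the electrons before the new ring began to pay back, and that this would keep the barrier down. The forecaster thought that the methyl group on C10 would help any positive charge starting there. It reasoned that the same methyl group would push the leaving nitrogen away. The bridgehead C1 should get no such help from its hydrogen. The forecaster judged that C10-N4 would therefore stretch a little further than N7-C1 at the transition state.

Now to the optimised structures. At the start of the path, the calculation has C10-N4 at 1.53 Å at the reactant end of the path and N7-C1 at 1.52 Å. The saddle point itself has a single imaginary frequency of 411i cm-1. At that point the structure shows C10-N4 at 1.68 Å at the transition state. The forecast of 2.05 Å for C10-N4 turned out 0.37 Å too long. At the C1 end, the optimised structure has N7-C1 at 1.68 Å. The forecast of 1.97 Å for N7-C1 turned out 0.29 Å too long.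

Next, the bonding: charges are IAO charges and bond orders are Wiberg bond orders in the IAO basis, at B3LYP-D3(BJ)/def2-SVP. The saddle point has C10-N4 with a bond order of 0.70 at the transition state and N7-C1 with a bond order of 0.72. The ring that stays carries N6-N9 with a bond order of 1.83, C11-C3 with a bond order of 1.71 and C10-N9 with a bond order of 1.02. The leaving pair of nitrogens has N4-N7 with a bond order of 2.19.

Then the motion over the top. Of the stretching of the two breaking bonds in the imaginary mode, C10-N4 makes up 48%. Along the path N7-C1 and C10-N4 change together, and the path has a single stage. The pair comes out with a synchronicity of 0.99 at the transition state. The two breaking bonds have made 21% of their change in bond order on average at the transition state. As to where the saddle point sits on the path, the blind forecast that the transition state would be early holds: the saddle point is early.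

Now the energy. The setting, unless another is named: electronic energy with zero-point energy, ωB97M-V/def2-TZVP//B3LYP-D3(BJ)/def2-SVP, the gas phase, with a barrier measured from the reactant at its lowest located minimum. The whole step comes out with a reaction energy of -63.3 kcal/mol between the separate, relaxed molecules of the two sides, in electronic energy with zero-point energy at ωB97M-V/def2-TZVP//B3LYP-D3(BJ)/def2-SVP in the gas phase. For the climb, the barrier in electronic energy with zero-point energy above the reactant at its lowest located minimum in the gas phase, always with the saddle point and the minima on both sides as optimised at B3LYP-D3(BJ)/def2-SVP, comes to 0.3 kcal/mol at B3LYP-D3(BJ)/def2-SVP, 1.0 kcal/mol at M06-2X/6-31G(d), 0.8 kcal/mol at M06-2X/def2-TZVP, 1.6 kcal/mol at ωB97X-D/def2-SVP and 1.1 kcal/mol at ωB97M-V/def2-TZVP. The blind forecast of 13.0 kcal/mol for the barrier in electronic energy with zero-point energy above the reactant at its lowest located minimum at ωB97M-V/def2-TZVP//B3LYP-D3(BJ)/def2-SVP in the gas phase turned out 11.9 kcal/mol too high.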